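`CO[C:8]([O:7][CH2:1][C:9](c1ccccc1F)=[CH2:4])=[S:2]`

A methoxy group on C8 and a phenyl ring on C9, with fluorine on the ring carbon next to the point of attachment, are the groups on the reacting atoms of `CO[C:8]([O:7][CH2:1][C:9](c1ccccc1F)=[CH2:4])=[S:2]>>CO[C:8](=[O:7])[S:2][CH2:4][C:9](c1ccccc1F)=[CH2:1]`.

The step drawn here, read from left to right, is a [3,3] rearrangement of an O-allylic thiono compound to the S-allylic thiolo compound, drawn as one step.

The molecule on the left has C8 double-bonded to S2 and single-bonded to O7. S2 is a terminal atom, bonded to C8 alone. O7 carries the methylene carbon C1, C1 is joined to C9, and C9 is double-bonded to the terminal methylene carbon C4. The molecule on the right has C8 double-bonded to O7 and single-bonded to S2. Here O7 is the terminal atom, bonded to C8 alone. S2 carries the methylene carbon C4, C4 is joined to C9, and C9 is double-bonded to the terminal methylene carbon C1. Each of C1 and C4 bears two hydrogens and no other group. C9 bears no hydrogen: its three partners are C1, C4 and a carbon of the fluorophenyl ring. On the product side the S2-C4 bond is new, and the O7-C1 bond is gone. C8-O7 rises to a double bond and S2-C8 drops to a single bond. C1-C9 rises to a double bond and C9-C4 drops to a single bond.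

By reaction energy is meant the difference between the reactant and the product, each at its lowest located minimum; the geometries come from B3LYP-D3(BJ)/def2-SVP and stay the same at both levels; electronic energies in the gas phase are used throughout. This step's reaction energy reads -14.8 kcal/mol at B3LYP-D3(BJ)/def2-SVP and -16.4 kcal/mol at ωB97M-V/def2-TZVP; that is a shift of -1.6 kcal/mol. In this class, with 344 steps counted, the median shift is -1.3 kcal/mol, with eight of ten between -1.9 kcal/mol and -0.8 kcal/mol; this step, one of those counted, lies inside that span. With a further step of this class in hand, take 1.3 kcal/mol off the value at B3LYP-D3(BJ)/def2-SVP, and the result estimates that step's reaction energy at ωB97M-V/def2-TZVP; 0.6 kcal/mol is the margin, that span's farthest reach from its median; the margin tells how well the one level can stand in for the other in this class, not how accurate either is. Worked on this step, -14.8 kcal/mol less 1.3 kcal/mol makes -16.1 kcal/mol, against -16.4 kcal/mol at ωB97M-V/def2-TZVP, 0.3 kcal/mol away, inside the margin.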